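Let us put both partners on the board and read them as drawn. The isocyanate `C[N:3]=[C:5]=O` has a methyl group on N3, and C5 sits between N3 and an oxygen, doubly bonded to each. The nitroso compound `C[CH2:9][N:7]=O` has the methylene carbon C9, which carries a methyl group, singly bonded to N7, and N7 is doubly bonded to its oxygen. In the product `C[N:3]([C:5](=O)[CH2:9]C)[N:7]=O` the ethyl group hangs on the carbonyl carbon and the nitroso group hangs on N3.

So the bookkeeping is short. C9-C5 forms. N7-N3 forms. C9-N7 breaks. The four reacting atoms C9, N7, N3 and C5 make a ring of four atoms at the transition state.

What would one expect from these drawings alone? The forecaster reasoned that N7 is the electrophilic end of the nitroso group and that the lone pair on N3 makes it the nucleophilic end of the isocyanate. It expected the nitrogen-nitrogen contact to come first, and it expected that contact to weaken the bond from the ethyl carbon to N7. The forecaster thought that only then would C9 slide across to C5, so the path should run in two stages over a single saddle point. The forecaster judged the alkyl shift to be the costly event, so the transition state should lie late on the path. The forecaster also guessed a barrier for an insertion that it thought would be slow.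

Now we walk the path, and we need our conventions on the board. For the energies, barriers are counted from the complex of the two partners; unless something else is named they are given in electronic energy, in the gas phase, at B3LYP-D3(BJ)/def2-SVP. For the bonds, the bond orders are of Wiberg's kind, in the IAO basis and the charges are IAO charges.

Where is the top of the climb? In the calculation, the transition state comes at 41% of the stretch of the path in which the bonds change. The climb itself comes out as a barrier of 56.6 kcal/mol in electronic energy above the complex of the two partners at B3LYP-D3(BJ)/def2-SVP in the gas phase. On the same geometries the second level gives a barrier of 66.0 kcal/mol in electronic energy above the complex of the two partners at ωB97M-V/def2-TZVP//B3LYP-D3(BJ)/def2-SVP in the gas phase. On the height: the blind forecast of 42.0 kcal/mol for the barrier in electronic energy above the complex of the two partners at B3LYP-D3(BJ)/def2-SVP in the gas phase was 14.6 kcal/mol too low.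

Let us look at the four-atom ring just past the top, and ask where the ethyl carbon stands between its old partner and its new one: at 49% of the stretch of the path in which the bonds change the electronic energy at B3LYP-D3(BJ)/def2-SVP in the gas phase is 52.6 kcal/mol above the complex of the two partners, with C9-C5 at 2.01 Å (bond order 0.55), N7-N3 at 1.81 Å (0.60), C9-N7 at 2.19 Å (0.23).

What about the place of the saddle point among the bond changes? The blind forecast that the transition state would be late does not hold: judged by how far the bond changes have come, the transition state is central.

Next we ask about the two new bonds and how they go along the path. The computed path says that along the path C9-C5 and N7-N3 change together. Regarding the sequence of the nitrogen-nitrogen bond and the old carbon-nitrogen bond, the blind forecast that N7-N3 would change before C9-N7 along the path has the numbers leaning against it: the bond orders just past the top put C9-N7 ahead, though the lead is not large enough on every measure for a firm call. The forecast that the path would run in two stages does not hold: the path runs in one stage.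

What remains is the product end, where we look at the acyl carbon with its ethyl group and at the nitroso group on N3: at 99% of the stretch of the path in which the bonds change the electronic energy at B3LYP-D3(BJ)/def2-SVP in the gas phase is 0.2 kcal/mol below the complex of the two partners, with C9-C5 at 1.52 Å (bond order 0.97), N7-N3 at 1.43 Å (1.05), C9-N7 at 2.57 Å (0.01).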